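`Fc1ccccc1[C:1]#[N+:5][S-:8].c1coc([C:4]#[CH:7])c1>>Fc1ccccc1-[c:1]1[n:5][s:8][cH:7][c:4]1-c1ccco1`

`COC(=O)C[C:1]#[N+:5][S-:8].c1coc([C:4]#[CH:7])c1>>COC(=O)C[c:1]1[n:5][s:8][cH:7][c:4]1-c1ccco1`

The pair shown is made of two reactions of a single class: from left to right as drawn, a 1,3-dipolar cycloaddition of a nitrile sulfide to an alkyne each time.

One group is swapped: the substituent on C1 is 2-fluorophenyl in the 2-fluorophenyl member and (methoxycarbonyl)methyl in the (methoxycarbonyl)methyl member. Left-hand side, both members: two separate molecules. One is the nitrile sulfide, a chain of C1, N5 and S8, with C1 triple-bonded to N5, a formal plus on N5 and a formal minus on S8. The other is one and the same alkyne in both members, C4 triple-bonded to C7, with a furan ring on C4 and a hydrogen on C7. Right-hand side, both members: one molecule, carrying a new five-membered ring of one nitrogen, one sulfur and three carbons. Going round that ring: C1, N5, S8, C7, C4. Two new bonds close it, C1-C4 and S8-C7. No bond between labelled atoms is gone outright. C1-N5 and C4-C7 are triple on the left-hand side and plain ring bonds on the right-hand side, and the formal charges on N5 and S8 are gone. The swapped group sits directly on C1, an atom whose bonds change, on both sides. In the 2-fluorophenyl member a ring carbon is the point of attachment, and the fluorine stands on the neighbouring ring carbon. In the (methoxycarbonyl)methyl member a methylene carbon is the point of attachment, and the ester group stands on that methylene.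

Only the medium changes; the reaction energies stay electronic and at B3LYP-D3(BJ)/def2-SVP; the same structures, those optimised in the gas phase, are used in both media; for both members the reaction energy is taken between the separate, relaxed molecules of the two sides, right-hand side less left-hand side; lower means further towards the negative; at 1.0 kcal/mol or less apart, two reaction energies are too close to call.

Taken in the gas phase, the reaction energy is -79.8 kcal/mol in the 2-fluorophenyl member's case and -85.7 kcal/mol in the (methoxycarbonyl)methyl member's; the (methoxycarbonyl)methyl member's reaction energy is the lower of the two, by 5.9 kcal/mol.

The 2-fluorophenyl member's reaction energy in a conductor-like polarizable continuum model of acetonitrile amounts to -76.5 kcal/mol, the (methoxycarbonyl)methyl member's to -80.8 kcal/mol: a difference of 4.3 kcal/mol, and the (methoxycarbonyl)methyl member lies lower.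

The (methoxycarbonyl)methyl member's reaction energy less the 2-fluorophenyl member's equals the energy of an exchange on paper, in which the (methoxycarbonyl)methyl member's reaction runs forwards and the 2-fluorophenyl member's backwards.

On going from the gas phase to the conductor-like model of acetonitrile the reaction energy of the 2-fluorophenyl member shifts by +3.3 kcal/mol, the one of the (methoxycarbonyl)methyl member by +4.9 kcal/mol; the difference reads -5.9 kcal/mol in the gas phase and -4.3 kcal/mol in the conductor-like model of acetonitrile and so changes by 1.6 kcal/mol.

In this class, where 363 pairs of 281 reactions are counted, a pair's difference changes by a median of 0.4 kcal/mol, against 3.5 kcal/mol for a reaction energy alone, both as sizes; in eight pairs out of ten the change is 1.0 kcal/mol or less; ranking is possible in the gas phase for 186 pairs: in the conductor-like model of acetonitrile the ranking comes out the same in 168, opposite in 6, too close to call in 12; this pair is part of that count.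

In the case of one more pair from this class, the difference in the conductor-like model of acetonitrile can be put equal to the one in the gas phase, a rule that is off by 1.0 kcal/mol or less eight times out of ten; the lower member stays the lower in 168 of 186 pairs that can be ranked; one reaction energy alone shifts by 3.5 kcal/mol in the median, at least double the 0.4 kcal/mol of a difference; the counts compare one setting with the other and give no verdict on the continuum model.

The rule, applied to this pair, misses by 1.6 kcal/mol, outside the 1.0 kcal/mol allowed; in the gas phase as in the conductor-like model of acetonitrile, the lower reaction energy belongs to the (methoxycarbonyl)methyl member.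

How often such an estimate holds was counted on some computed cases of the class; for further cases it may hold less often.

On the same geometries the more reliable ωB97M-V/def2-TZVP gives gas-phase reaction energies of -87.9 kcal/mol for the 2-fluorophenyl member and -91.4 kcal/mol for the (methoxycarbonyl)methyl member.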